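As drawn, the reactant `C[O:8][C:6](O)(O)[CH2:5][C:9]#N` carries on C6 two hydroxyl groups, the methoxy oxygen O8 and the methylene carbon C5. C5 in turn bears the cyano carbon C9. The products are `O[C:6](O)=[CH2:5]` and `C[O:8][C:9]#N`, and a reading of the two sides fixes what has to happen. The bond C5-C9 breaks and the bond C6-O8 breaks. The bond O8-C9 forms, which hands the cyano group from carbon to the methoxy oxygen. Between the two carbons that stay behind, C6-C5 rises to a double bond. At the saddle point the reacting atoms O8, C6, C5 and C9 form a ring of four atoms.

The saddle point and the minima on both sides of it were optimised at B3LYP-D3(BJ)/def2-SVP in the gas phase; every other level discussed below is a single point on those geometries. Two questions are then open for this case. How high is the climb to a four-membered arrangement in which two bonds are given up? And how does the number move when the level is changed while the geometries stay as they are?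

A convention is needed at this point: barriers are counted from the minimum at the reactant end of the path; unless something else is named they are given in electronic energy, in the gas phase, at B3LYP-D3(BJ)/def2-SVP.

The shifts are taken up ahead of the barriers, beginning with the level nearest in name to the geometry's own. According to the calculation, in electronic energy in the gas phase, the change from B3LYP-D3(BJ)/def2-SVP to B3LYP/def2-SVP//B3LYP-D3(BJ)/def2-SVP moves the barrier, counted from the minimum at the reactant end of the path, by 0.4 kcal/mol, which counts as about the same. Next comes a level that differs in both parts of its name: in electronic energy in the gas phase, the change from B3LYP-D3(BJ)/def2-SVP to M06-2X/def2-TZVP//B3LYP-D3(BJ)/def2-SVP raises the barrier, counted from the minimum at the reactant end of the path, by 9.7 kcal/mol. For the remaining level, in electronic energy in the gas phase, the change from B3LYP-D3(BJ)/def2-SVP to ωB97M-V/def2-TZVP//B3LYP-D3(BJ)/def2-SVP raises the barrier, counted from the minimum at the reactant end of the path, by 6.4 kcal/mol. What is shown by these three statements concerns this one saddle point and these levels only.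

The barriers themselves come in the same order. The single point nearest the geometry's own level yields a barrier in electronic energy above the minimum at the reactant end of the path at B3LYP/def2-SVP//B3LYP-D3(BJ)/def2-SVP in the gas phase that comes to 64.9 kcal/mol. The second single point has a barrier in electronic energy above the minimum at the reactant end of the path at M06-2X/def2-TZVP//B3LYP-D3(BJ)/def2-SVP in the gas phase that comes to 75.0 kcal/mol. The third comes out with a barrier in electronic energy above the minimum at the reactant end of the path at ωB97M-V/def2-TZVP//B3LYP-D3(BJ)/def2-SVP in the gas phase that comes to 71.7 kcal/mol.

What remains is the energy balance between the two ends of the path. The geometry's own level returns a reaction energy of 32.0 kcal/mol in electronic energy between the minima at the two ends of the path at B3LYP-D3(BJ)/def2-SVP in the gas phase. Its neighbour in name has a reaction energy of 30.6 kcal/mol in electronic energy between the minima at the two ends of the path at B3LYP/def2-SVP//B3LYP-D3(BJ)/def2-SVP in the gas phase. Then comes a reaction energy of 34.2 kcal/mol in electronic energy between the minima at the two ends of the path at M06-2X/def2-TZVP//B3LYP-D3(BJ)/def2-SVP in the gas phase. The series closes with a reaction energy of 35.2 kcal/mol in electronic energy between the minima at the two ends of the path at ωB97M-V/def2-TZVP//B3LYP-D3(BJ)/def2-SVP in the gas phase.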